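Two groups sit on one ring carbon of the reactant, a hydroxyl group and a methyl group, and an ethyl group stands on a ring carbon next to it: `CC[C@H]1C[C@@:5]1([OH:1])[CH3:9]>>CC[C@H]1C[C:5]1=[O:1].[CH4:9]`. A carbon-hydrogen bond forms, a carbon-carbon bond breaks, a hydrogen-oxygen bond breaks and a carbon-oxygen single bond becomes a double bond: this step and the other members of its class, steps that start from one molecule, taken from two public data sets and computed anew, share this pattern of bonds. Membership goes by the changing bonds and by which of them share an atom, not by what else the molecule bears; the largest member has 10 non-hydrogen atoms.

The reactant, `CC[C@H]1C[C@:5]1([CH3:9])[OH:1]`, is a tertiary cyclopropanol: a three-membered carbon ring whose members are C5, a methylene carbon and a methine carbon carrying the ethyl group. C5 bears the hydroxyl oxygen O1 and the methyl carbon C9, and its other two bonds run to its ring neighbours, with no hydrogen of its own. C5 is drawn with a defined configuration. The hydrogen H1 is bonded to O1, and C9 carries three hydrogens. The atoms H1, O1, C5 and C9 make up a chain in that order, and the two ends of this chain are the atoms that become bonded to each other. C9-H1 forms, O1-H1 breaks and C5-C9 breaks in the same step, and C5-O1 rises to a double bond. At the saddle point the reacting atoms C5, O1, H1 and C9 form a ring of four atoms. New in `CC[C@H]1C[C:5]1=[O:1]`, a cyclopropanone, is the carbonyl group at C5, which now has three bonded neighbours and a planar drawing as a carbonyl carbon. The second product, `[CH4:9]`, is methane, with H1 as the fourth hydrogen on C9.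

B3LYP-D3(BJ)/def2-SVP for energies, geometries and harmonic frequencies alike, an ideal gas at 298.15 K and 1 atm; in this class one molecule passes through the saddle point, and barriers count from the minimum at the reactant end of the path. A Gibbs free energy of activation adds to the electronic barrier the changes in zero-point energy, thermal enthalpy and, times minus the temperature, entropy. A correction of -6.3 kcal/mol leads from this step's barrier of 94.6 kcal/mol in electronic energy to 88.3 kcal/mol in free energy. By itself the entropy term is -0.7 kcal/mol: on one molecule's way to the saddle point, translation and nearly all rotation stay as they were. In the 191 steps counted for this class the median correction is -5.2 kcal/mol, four in five from -6.4 kcal/mol to -3.9 kcal/mol; this step's correction lies inside that range. With only the electronic barrier of a further step in hand: take off 5.2 kcal/mol, keep 1.3 kcal/mol as margin; at least four of five counted steps lay inside. 94.6 kcal/mol less 5.2 kcal/mol leaves 89.4 kcal/mol; computed: 88.3 kcal/mol; the gap, 1.1 kcal/mol, lies inside the margin.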